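The forecaster could see the drawn structures, the list of bonds that change, and the method to be used. No energy, no optimised length and no bond order was at hand. The reactant `N#[C:4][CH2:8][CH:7](O)[OH:5]` carries a cyano group on the methylene carbon C8, and C8 is joined to C7, which bears two hydroxyl groups. The products are `O[CH:7]=[CH2:8]` and `N#[C:4][OH:5]`. Reading one side against the other gives the bookkeeping. O5-C4 forms. C8-C4 breaks. C7-O5 breaks. C7-C8 rises to a double bond. The hydrogen on O5 is attached to O5 on both sides of the arrow, and the second hydroxyl group is attached to C7 on both sides. The atoms O5, C7, C8 and C4 are the ones that trade partners, and at the transition state they close a ring of four atoms.

From that ring the forecaster reasoned toward the barrier. It reasoned that the breaking and forming bonds of so small a ring could not all overlap well at once. The forecaster thought that the cyano carbon might accept the lone pair of the incoming oxygen, and that the remaining hydroxyl group on C7 might steady that carbon as its oxygen left. It reasoned that no proton relay would ease the cost, since the hydrogen on O5 was expected to travel with its oxygen. Cleaving a carbon-carbon and a carbon-oxygen single bond in the same step should still be costly, the forecaster argued, and the barrier was guessed on those grounds.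

For the geometry, the forecaster judged the carbon-carbon cleavage to be the costliest event. It reasoned that this bond would have to be strongly stretched at the transition state before the new carbon-oxygen bond could repay the cost. The forming bond was expected to be partly made, since the forecaster pictured the attack of oxygen on the cyano carbon as the drive of the fragmentation. With breaking and forming bonds pictured as comparably developed, the forecaster concluded that the transition state would be central.

The optimised saddle point is a true one, with a single imaginary frequency of 615i cm-1. The geometry comes before any energy, and the forming bond opens it. At the far end of the path the calculation has O5-C4 measuring 1.29 Å at the product end of the path, and at the saddle point it finds O5-C4 measuring 1.56 Å at the transition state. On this distance, the forecast of 1.95 Å for O5-C4 came out 0.39 Å too long. The carbon-carbon bond of the ring comes next, starting from C8-C4 measuring 1.46 Å at the reactant end of the path. The saddle point shows C8-C4 measuring 1.58 Å at the transition state. The forecast of 2.10 Å for C8-C4 came out 0.52 Å too long. The third bond of the ring goes from C7-O5 measuring 1.40 Å at the reactant end of the path to C7-O5 measuring 1.98 Å at the transition state.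

Lengths alone leave open how far each bond has come, and here a convention is needed: charges are IAO charges and bond orders are Wiberg bond orders in the IAO basis, at B3LYP-D3(BJ)/def2-SVP. By this count O5-C4 has made 55% of its change in bond order at the transition state, and C7-O5 has made 62% of its change in bond order. For the carbon-carbon bond, C8-C4 has made 22% of its change in bond order. The breaking and forming bonds are thus less evenly developed than the forecaster pictured, with C8-C4 lagging behind the other two. In bond orders themselves, the bond order of C7-O5 at the transition state, 0.37, is smaller than that of C8-C4, 0.83. The bond that becomes the double bond of the enol stands at a C7-C8 bond order of 1.10 at the transition state. The motion across the saddle point can be divided among the same three bonds: of the stretching of the three forming and breaking bonds in the imaginary mode, O5-C4 makes up 46%, and of the stretching of the three forming and breaking bonds in the imaginary mode, C7-O5 makes up 45%. As for the rest, of the stretching of the three forming and breaking bonds in the imaginary mode, C8-C4 makes up 9%. The sequence along the whole path is a separate question: along the path O5-C4 changes before C8-C4, and along the path C7-O5 changes before C8-C4. Along the path the bonds change in one stage. For the three bonds as a group, on average the three forming and breaking bonds stand at 46% of their change in bond order at the transition state. Regarding the place of the saddle point on the path, the blind forecast that the transition state would be central holds: this is a central transition state.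

The energies remain, and their convention is this: what follows is electronic energy at M06-2X/def2-TZVP on geometries from B3LYP-D3(BJ)/def2-SVP in the gas phase wherever nothing else is named, with each barrier counted from the minimum at the reactant end of the path. The fragmentation comes with a reaction energy of 29.8 kcal/mol in electronic energy between the minima at the two ends of the path at M06-2X/def2-TZVP//B3LYP-D3(BJ)/def2-SVP in the gas phase. The climb to the four-atom ring is a barrier in electronic energy above the minimum at the reactant end of the path at M06-2X/def2-TZVP//B3LYP-D3(BJ)/def2-SVP in the gas phase that comes to 82.1 kcal/mol. Against that figure, the blind forecast of 56.0 kcal/mol for the barrier in electronic energy above the minimum at the reactant end of the path at M06-2X/def2-TZVP//B3LYP-D3(BJ)/def2-SVP in the gas phase came out 26.1 kcal/mol too low.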